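How high is the barrier here? I turn to the drawing.

`c1c(C(=O)[CH2:3][C@H:5]2[CH2:8][CH2:1][CH2:7][N:2]([CH2:4]2)[CH2:6]C2CC2)ccc(F)c1`

I see one saturated ring with one nitrogen in it. I trace it as C5-C4-N2-C7-C1-C8. That ring is the part that moves. OrbMol v2 (a neural network potential) provided the geometries and energies. I read the substituents next. C5 carries C3, a methylene group leading to a ketone, and the ketone carbon bears a para-fluorophenyl ring. N2 carries C6, a methylene group leading to a cyclopropyl ring. C4 links C5 to N2. C7, C1 and C8 close the ring on the other side, and each is a plain methylene group. The drawing fixes the configuration at C5. It leaves the fold of the ring open. No bond forms or breaks in this step, and the start and end look alike on paper. The motion is a piperidine ring leaving its chair. Where do the two substituents stand at the start? In the chair, C3 on C5 is axial and C6 on N2 is equatorial. Must I take this chair as the ring's best one? A chair with an axial group need not be the lower of the ring's two chairs. Where does the ring go? From the chair the ring moves to a twist-boat. How deep is the pucker along the way? The ring's puckering amplitude moves from 0.58 Å through 0.60 Å at the top to 0.79 Å. What does N2 do meanwhile? In the chair the total of the bond angles around N2 is about 335°, at the top 334°, in the twist-boat about 340°. The potential stands in for ωB97M-V/def2-TZVPD. What does the step cost? The zero is the starting form, in gas-phase electronic energy. The path crosses a saddle point 10.6 kcal/mol above the start. The path started from one initial conformer. The step ends 5.6 kcal/mol above its start. The twist-boat faces a return barrier of 5.0 kcal/mol. Does this step reach the other chair? The step stops before the inverted chair, which was left out.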